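A: The first thought on seeing `CO[C:5]1=[CH:7][C@@H:2]([Si](C)(C)C)[C:1]1=O>>CO[C:5](/[CH:7]=[CH:2]/[Si](C)(C)C)=[C:1]=O` would be a thermal opening of the four-membered ring.

B: Before any energy, what can be read off the drawing?

A: The ring has four carbons. C1 carries the carbonyl oxygen, C2 carries the trimethylsilyl group and a hydrogen, C5 carries the methoxy group, and C7 carries a hydrogen. C5 and C7 share the ring double bond. In the drawn product the ring is gone. C1-C2 breaks, C1-C5 rises to a double bond, C7-C2 rises to a double bond, and C5-C7 drops to a single bond. The methoxy group stays on C5 and the silyl group stays on C2.

B: So what name does the step carry?

A: The step drawn here, read from left to right, is an electrocyclic ring opening of a cyclobutenone to a vinylketene.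

B: How did the forecaster reason toward a barrier from that?

A: The forecaster reasoned that a whole carbon-carbon single bond would have to break, and that growing conjugation would repay that cost only partly. The silyl group was thought to rotate outward readily and ease the breaking. The methoxy group should help as well, since it was expected to donate into the vinylketene as that forms.

B: And what picture of the saddle point came with that?

A: The forecaster pictured C1-C2 stretched well past a single bond but still short of broken. The forecaster judged the opening to be close to thermoneutral or mildly uphill, so it expected a central transition state.

B: Now the calculation. What are its terms for the energies?

A: For all the energies below, what follows is free energy (harmonic, 1 M) at B3LYP-D3(BJ)/def2-TZVP on geometries from B3LYP-D3(BJ)/def2-SVP in the gas phase wherever nothing else is named, with each barrier counted from the minimum at the reactant end of the path.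

B: Is there a genuine saddle point between the two ends?

A: The optimised structure has a single imaginary frequency of 509i cm-1. The path runs in one stage.

B: How high is the climb to it?

A: The opening has a barrier in free energy (harmonic, 1 M) above the minimum at the reactant end of the path at B3LYP-D3(BJ)/def2-TZVP//B3LYP-D3(BJ)/def2-SVP in the gas phase that comes to 24.8 kcal/mol. The blind forecast of 26.0 kcal/mol for the barrier in free energy (harmonic, 1 M) above the minimum at the reactant end of the path at B3LYP-D3(BJ)/def2-TZVP//B3LYP-D3(BJ)/def2-SVP in the gas phase was 1.2 kcal/mol too high, which counts as a hit.

B: And the two ends of the path, set against each other?

A: Between them stands a reaction energy in free energy (harmonic, 1 M) between the minima at the two ends of the path at B3LYP-D3(BJ)/def2-TZVP//B3LYP-D3(BJ)/def2-SVP in the gas phase that comes to 4.9 kcal/mol.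

B: Back to the geometry. What happens to the breaking bond?

A: The optimised structures have C1-C2 at 1.56 Å at the reactant end of the path and C1-C2 at 2.21 Å at the transition state. On that distance, the forecast of 2.10 Å for C1-C2 was 0.11 Å too short, which counts as a hit.

B: How far has each bond come by then?

A: One definition is needed for this: by bond order is meant the Wiberg bond order in the IAO basis, by charge the IAO charge, at B3LYP-D3(BJ)/def2-SVP. C1-C2 has made 62% of its change in bond order at the transition state, with C1-C2 with a bond order of 0.40. The same structure shows C1-C5 with a bond order of 1.27, C7-C2 with a bond order of 1.36 and C5-C7 with a bond order of 1.37.

B: What do the two ends of the breaking bond carry?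

A: The carbonyl carbon has a charge of 0.35 e on C1 at the reactant end of the path and a charge of 0.32 e on C1 at the transition state. The carbon with the silyl group has a charge of -0.42 e on C2 at the reactant end of the path and a charge of -0.49 e on C2 at the transition state.

B: Where along the path does that place the transition state?

A: As to its position, the blind forecast that the transition state would be central does not hold: the saddle point is late.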